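`COC(OC)c1cc[c:3](-[c:8]2[n:7][o:1][c:2](=O)[o:5]2)cc1`

A: On C8 sits the aryl ring, bound through C3, and that ring carries a dimethoxymethyl group at the position opposite C3. C8 belongs to a five-membered ring of C8, N7, O1, C2 and O5. N7 is bonded to C8 and O1, and O5 is bonded to C8 and C2. C2 also bears a carbonyl oxygen, so three oxygens surround it. The step as drawn: `COC(OC)c1cc[c:3](-[c:8]2[n:7][o:1][c:2](=O)[o:5]2)cc1>>COC(OC)c1cc[c:3]([N:7]=[C:8]=[O:5])cc1.O=[C:2]=[O:1]`.

B: What kind of step is that?

A: As drawn, from left to right, this step is a loss of carbon dioxide from a dioxazolone to an isocyanate (the Lossen type).

B: Which bonds does it touch?

A: C3-N7 forms. C3-C8, N7-O1 and C2-O5 break. So the aryl ring moves from C8 to N7, and O1, C2 and the carbonyl oxygen leave as carbon dioxide. C8 ends up between N7 and O5 in the isocyanate group.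

B: And from the structures alone, what would one expect?

A: The forecaster reasoned that N7-O1 would be the weakest bond of the ring. It expected that bond to stretch first and C2-O5 to lengthen afterward. The aryl shift would accompany that later phase.

B: What shape of path would that give?

A: The forecaster pictured two stages: a stretch of N7-O1 and then fragmentation with the aryl shift.

B: And the position of the transition state, and its height?

A: The forecaster reasoned that two stable fragments would keep the transition state from being late, and it judged the position central. The forecaster reasoned that such a ring would need heating, and it guessed a barrier from that.

B: Then let us walk the path. What are the conventions?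

A: Barriers are counted from the minimum at the reactant end of the path; unless something else is named they are given in electronic energy, in the gas phase, at B3LYP-D3(BJ)/def2-SVP, and charges are IAO charges and bond orders are Wiberg bond orders in the IAO basis.

B: Where do N7-O1 and C2-O5 stand at a point on the climb?

A: 26% into the stretch of the path in which the bonds change, the electronic energy at B3LYP-D3(BJ)/def2-SVP in the gas phase stands at 39.2 kcal/mol above the minimum at the reactant end of the path; C3-N7 is 2.23 Å long (bond order 0.09), C3-C8 is 1.51 Å long (0.90), N7-O1 is 1.81 Å long (0.55), C2-O5 is 1.93 Å long (0.37).

B: Where does the transition state lie?

A: The transition state comes at 35% of the stretch of the path in which the bonds change. The blind forecast that the transition state would be central holds: judged by how far the bond changes have come, the transition state is central.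

B: How high is it?

A: The climb comes out as a barrier in electronic energy above the minimum at the reactant end of the path at B3LYP-D3(BJ)/def2-SVP in the gas phase that comes to 42.1 kcal/mol. Beside it stands a barrier in electronic energy above the minimum at the reactant end of the path at ωB97M-V/def2-TZVP//B3LYP-D3(BJ)/def2-SVP in the gas phase that comes to 44.9 kcal/mol. As for the height, the blind forecast of 34.0 kcal/mol for the barrier in electronic energy above the minimum at the reactant end of the path at B3LYP-D3(BJ)/def2-SVP in the gas phase lies 8.1 kcal/mol under the calculated value.

B: Do the bonds change together or one after the other?

A: Along the path C2-O5 changes before C3-N7, and along the path C3-C8 lags behind N7-O1. The blind forecast that N7-O1 would change before C2-O5 along the path has the numbers leaning against it: they put C2-O5 ahead on the climb, though not by enough on every measure for a firm call. On the shape of the path, the forecast that the path would run in two stages does not hold: along the path the bonds change in one stage.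

B: Now C3-N7 and C3-C8. Where do they stand?

A: 49% into the stretch of the path in which the bonds change, the electronic energy at B3LYP-D3(BJ)/def2-SVP in the gas phase stands at 35.4 kcal/mol above the minimum at the reactant end of the path; C3-N7 is 1.95 Å long (bond order 0.39), C3-C8 is 1.58 Å long (0.69), N7-O1 is 2.18 Å long (0.10), C2-O5 is 2.26 Å long (0.09). At 49% of that stretch the path is not yet at its end: the energy there lies 81.0 kcal/mol above the minimum at the product end of the path. The calculation gives a reaction energy of -45.6 kcal/mol in electronic energy between the minima at the two ends of the path at B3LYP-D3(BJ)/def2-SVP in the gas phase.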